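Which bonds change in the step `C[C:5](=[O:6])[O:3][CH2:9][CH2:2]C(F)(F)F>>C[C:5]([OH:6])=[O:3].FC(F)(F)[CH:2]=[CH2:9]`, and what does the calculation find for its two sides?

As drawn, from left to right, this step is an ester pyrolysis (syn elimination of an acid from a carboxylic or carbonic ester).

The ring of six atoms at the transition state runs H2, C2, C9, O3, C5, O6 and closes back on H2. The left side is one molecule, `C[C:5](=[O:6])[O:3][CH2:9][CH2:2]C(F)(F)F`, an acetate ester. O3 is its single-bonded ester oxygen, joined to C5 and to the methylene carbon C9, and O6 is its carbonyl oxygen on C5. The trifluoromethyl group stands on C2, the carbon next to C9, and C2 also carries H2. A methyl group stands on C5. The right side is two molecules: `C[C:5](=[O:3])[OH:6]`, acetic acid, and `[CH2:9]=[CH:2]C(F)(F)F`, a terminal alkene whose inner carbon C2 bears the trifluoromethyl group, with C9 as its methylene end. New on the product side is the H2-O6 bond, and O6 is now the hydroxyl oxygen of the acid. Gone are the H2-C2 bond and the C9-O3 bond. C2-C9 rises to a double bond. O3-C5 rises to a double bond, and O3 becomes the carbonyl oxygen of the acid, while C5-O6 drops to a single bond.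

Everything here is at B3LYP-D3(BJ)/def2-SVP in the gas phase, the geometries and harmonic frequencies too; in this class one molecule becomes two; each reaction energy is the difference between the separate, relaxed molecules of the two sides: what the product side has, less what the reactant side has. This step has an electronic reaction energy of 23.6 kcal/mol; with zero-point energy it stands at 20.4 kcal/mol: a correction of -3.2 kcal/mol. The correction is a change in zero-point energy, the energy that every vibration keeps even at absolute zero: two molecules made from one have fewer vibrations together than the one had. Taking every class together, over 8,144 computed steps in which one molecule becomes two, none larger than 24 non-hydrogen atoms, around a median of -3.8 kcal/mol, four in five of the corrections lie from -5.0 kcal/mol to -2.4 kcal/mol; a step of an unknown class can go by this: take 3.8 kcal/mol off its electronic reaction energy, give or take 1.4 kcal/mol. Set apart as this class, 226 counted steps show a median correction of -3.0 kcal/mol, with -3.5 kcal/mol to -2.4 kcal/mol for four in five; this step's own correction lies inside that range. The finer rule puts the reaction energy with zero-point energy of a further step of the class at its electronic reaction energy less 3.0 kcal/mol, margin 0.6 kcal/mol, that range's farthest reach from its median; such a margin covers the correction alone and says nothing of how accurate either reaction energy is. For this step the coarser estimate is 19.8 kcal/mol, the computed value 20.4 kcal/mol: 0.6 kcal/mol away, inside the coarser rule's margin of 1.4 kcal/mol. By the class's rule the estimate is 23.6 kcal/mol less 3.0 kcal/mol, or 20.6 kcal/mol: a gap of 0.2 kcal/mol to the computed 20.4 kcal/mol, inside that rule's margin of 0.6 kcal/mol; on this step the class's rule is the closer of the two.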